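For the step `CC[C:4]#[N+:5][N-:9]C.OC[C:3]#[CH:2]>>CC[c:4]1[n:5][n:9](C)[cH:2][c:3]1CO`, what barrier does the calculation give at each level of theory, and how far does each value lie from the value at the level of the geometry?

Two bonds have to be made, C4-C3 and N9-C2, and no pair of atoms bonded on the left has to be parted. In the reactants, C4-N5 and C3-C2 are drawn as triple bonds. C4 carries the ethyl group, N9 the methyl group and C3 the hydroxymethyl group, while C2 bears a hydrogen. In the product, all five of these chain and alkyne atoms, C4, N5, N9, C2 and C3, lie in one five-membered ring, with C4 joined to C3 and N9 joined to C2.

The step drawn here, read from left to right, is a 1,3-dipolar cycloaddition of a nitrile imine to an alkyne.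

The saddle point and the minima on both sides were optimised at B3LYP-D3(BJ)/def2-SVP, and at that saddle point the reacting atoms form a ring of five atoms. Every other level is a single point on those optimised structures. How high is the saddle point, and what does each single point make of it?

For the energies, the level is B3LYP-D3(BJ)/def2-SVP in the gas phase, the energies are given in electronic energy and a barrier is counted from the separated molecules, unless something else is named. The optimisation itself yields a barrier of 2.8 kcal/mol above the separated molecules, in electronic energy at B3LYP-D3(BJ)/def2-SVP in the gas phase. The first single point gives a barrier of 4.1 kcal/mol above the separated molecules, in electronic energy at PBE0-D3(BJ)/def2-TZVP//B3LYP-D3(BJ)/def2-SVP in the gas phase. The second single point gives a barrier of 5.9 kcal/mol above the separated molecules, in electronic energy at ωB97M-V/def2-TZVP//B3LYP-D3(BJ)/def2-SVP in the gas phase.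

Now the two ends of the path. The optimised minima yield a reaction energy that comes to -114.3 kcal/mol between the separate, relaxed molecules of the two sides, in electronic energy at B3LYP-D3(BJ)/def2-SVP in the gas phase. The first single point gives a reaction energy that comes to -116.6 kcal/mol between the separate, relaxed molecules of the two sides, in electronic energy at PBE0-D3(BJ)/def2-TZVP//B3LYP-D3(BJ)/def2-SVP in the gas phase. The second gives a reaction energy that comes to -114.5 kcal/mol between the separate, relaxed molecules of the two sides, in electronic energy at ωB97M-V/def2-TZVP//B3LYP-D3(BJ)/def2-SVP in the gas phase.

What separates each barrier from the one at the level of the geometry? In electronic energy in the gas phase, the change from B3LYP-D3(BJ)/def2-SVP to PBE0-D3(BJ)/def2-TZVP//B3LYP-D3(BJ)/def2-SVP raises the barrier, counted from the separated molecules, by 1.3 kcal/mol. Next, in electronic energy in the gas phase, the change from B3LYP-D3(BJ)/def2-SVP to ωB97M-V/def2-TZVP//B3LYP-D3(BJ)/def2-SVP raises the barrier, counted from the separated molecules, by 3.1 kcal/mol.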